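Start with what sits on the reacting carbons. In the diene `F[C:6]([CH:5]=[CH2:7])=[CH2:9]` the fluorine is on C6, an inner carbon of the four-carbon chain, and C5, the other inner carbon, carries one hydrogen. The two ends of that chain, C7 and C9, are unsubstituted methylene carbons, and C9 is the one bonded to C6. In the alkene `C[C:4]([N+](=O)[O-])=[CH2:1]` all the substitution is on one carbon: C4 holds a nitro group and a methyl group, and its double-bond partner C1 is an unsubstituted methylene end. So the fluorine stands next to a reacting end of the diene, and the nitro and methyl groups stand directly on a reacting carbon of the alkene.

Two carbon-carbon bonds form in this step. C7-C1 forms between two methylene ends, and C9-C4 forms between the methylene end beside the fluorine and the carbon with the nitro and methyl groups. The three drawn double bonds go: C7-C5, C6-C9 and C1-C4 each drop to a single bond, and C5-C6 rises to a double bond.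

The product is `C[C@:4]1([N+](=O)[O-])[CH2:9][C:6](F)=[CH:5][CH2:7][CH2:1]1`, a ring of six carbons that runs C4, C9, C6, C5, C7, C1 and back to C4. Every atom of both starting molecules ends up in it. The fluorine is still on C6, which is now a ring alkene carbon, and C5 is its partner with one hydrogen. C9 is a ring methylene between C6 and C4, so one ring carbon separates the fluorine-bearing carbon from the nitro-bearing one. C7 and C1 are neighbouring ring methylenes. C4 carries the nitro group, the methyl group and two different ring branches, which makes it a stereocentre.

43 reactions that we have computed ourselves make up a card of this reaction's class: each, as drawn, a Diels-Alder reaction, each with a path that joins its two ends; all of them are computed here along the path that puts the dienophile's carbonyl, cyano or nitro group endo (under the diene, towards its two inner carbons) and places the carbon that bears it 1,3 to the diene's substituted carbon on the new ring, and pair a 2-substituted open-chain diene with a 1,1-disubstituted alkene. The level is ωB97M-V/def2-TZVP//B3LYP-D3(BJ)/def2-SVP in the gas phase, the energies are electronic, and a barrier counts from the separated molecules. On the card the middle eight tenths of the barriers run from 14.4 kcal/mol to 19.2 kcal/mol, around a median of 16.9 kcal/mol. Tried on its own members, each left out in turn, the median of the others misses the calculated barrier by 1.6 kcal/mol on the mean; 63% of these estimates lie within two kcal/mol. Made without this reaction, the estimate is 16.9 kcal/mol. Calculated, the barrier is 19.4 kcal/mol. Against the card's middle eight tenths this barrier lies over the span's upper end. The estimate came out 2.5 kcal/mol too low, a miss larger than the card's mean error of 1.6 kcal/mol. At the saddle point, C7-C1 measures 1.98 Å to 2.11 Å in eight of ten of the card's reactions, 2.04 Å by the card's estimate and 2.10 Å in the calculation; C9-C4 measures 2.44 Å to 2.68 Å in eight of ten of the card's reactions, 2.56 Å by the card's estimate and 2.47 Å in the calculation. The saddle point is early, judged by how far the bond changes have come.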